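`FC(F)(F)c1ccc([C:9]#[CH:4])cc1.C[S:8][OH:7]`

C4-H7 and C9-S8 have to be made and O7-H7 has to be broken in `FC(F)(F)c1ccc([C:9]#[CH:4])cc1.C[S:8][OH:7]>>C[S@@:8]([C:9](c1ccc(C(F)(F)F)cc1)=[CH2:4])=[O:7]`. As drawn, from left to right, this step is a syn addition of a sulfenic acid to an alkyne over five centres, giving the vinyl sulfoxide.

One partner, `FC(F)(F)c1ccc([C:9]#[CH:4])cc1`, is a terminal alkyne. C4 is its end carbon and carries one hydrogen. C9 is the inner alkyne carbon and carries the benzene ring, and that ring has a trifluoromethyl group para to the alkyne. The other partner, `C[S:8][OH:7]`, is the sulfenic acid: S8 carries a methyl group and O7, and O7 carries H7. Every atom in both molecules is drawn without a formal charge.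

Note the way round: each alkyne carbon receives one new bond, and both new partners come from the acid. H7 goes from O7 to the end carbon C4, and S8 goes to the ring-bearing carbon C9.

In the product, `C[S@@:8]([C:9](c1ccc(C(F)(F)F)cc1)=[CH2:4])=[O:7]`, C4 is a methylene end with two hydrogens, one of them the former H7. C9 bears the ring, S8 and a double bond to C4, where the alkyne had the triple bond C4-C9. S8 bears the methyl group, C9 and O7, with the sulfur-oxygen bond drawn double, and it is drawn as a stereocentre with one definite configuration.

The geometries come from B3LYP-D3(BJ)/def2-SVP; the barriers, electronic energies in the gas phase, count from the separated molecules. At B3LYP-D3(BJ)/def2-SVP this step's barrier is 6.2 kcal/mol, at ωB97M-V/def2-TZVP 12.4 kcal/mol: a move by +6.2 kcal/mol. The median move among 338 steps of its class computed alike is +6.1 kcal/mol; eight of ten moves range from +5.4 kcal/mol to +6.8 kcal/mol: this step lies inside that span. For a next step computed alike, put the ωB97M-V/def2-TZVP barrier at the B3LYP-D3(BJ)/def2-SVP barrier plus the class's median, allowance 0.7 kcal/mol: the sum lay that near in eight of ten or more of the steps counted. Left as it stands, this step's 6.2 kcal/mol at B3LYP-D3(BJ)/def2-SVP lies 6.2 kcal/mol from its barrier at ωB97M-V/def2-TZVP; the class's median added gives a sum of 12.3 kcal/mol, 0.1 kcal/mol away: within the allowance. The 338 steps counted include this step.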